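A: Start from `CC(C[CH:1](C)O)[C:4](=O)[CH3:9]`. C1 carries H1, a methyl group and a hydroxyl group. C4 is the ketone carbon, and C9 is the methyl group attached to it.

B: And between C1 and C4?

A: Two chain carbons, one of them bearing a methyl group. The products are `CC1C[C:1](C)(O)[C:4]1=O` and methane, `[CH4:9]`. The drawn ring of the ketone product has four members.

B: List the bond changes.

A: C1-C4 forms and C9-H1 forms. C1-H1 breaks and C9-C4 breaks. The reacting atoms make a ring of four atoms at the transition state.

B: What would someone say who saw only these structures?

A: The forecaster reasoned that no reagent or catalyst helps here. It thought that moving a hydrogen from a saturated carbon to a departing methyl carbon, coupled with cutting a carbon-carbon bond next to a carbonyl group, should be very costly. The forecaster therefore expected a barrier above that of ordinary pericyclic steps.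

B: And the sequence?

A: The forecaster argued that C4 would have to let go of its methyl group before it could accept C1. It reasoned that C9 could take up a hydrogen only once it was partly detached. So it expected C9-C4 to change before C9-H1, with the path running in two stages over one saddle point. The forecaster judged that the transition state should be central, since it should already show loss of the carbon-carbon bond and a partly moved hydrogen.

B: Good. Before any values, the conventions.

A: For what comes next, bond orders are Wiberg bond orders in the IAO basis and charges are IAO charges. For the energies, energies are given in electronic energy at B3LYP-D3(BJ)/def2-SVP in the gas phase, unless something else is named, and a barrier is counted from the minimum at the reactant end of the path.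

B: Where on the path does the top sit?

A: In the calculation, the transition state comes at 46% of the stretch of the path in which the bonds change. On its character, the blind forecast that the transition state would be central holds: judged by how far the bond changes have come, the transition state is central.

B: Then look at a point close to it. Where does H1 stand between its two carbons there, and how do the two carbon-carbon distances at C4 look?

A: The computed path answers that: at 50% of the stretch of the path in which the bonds change the electronic energy at B3LYP-D3(BJ)/def2-SVP in the gas phase is 91.0 kcal/mol above the minimum at the reactant end of the path, with C9-H1 at 1.33 Å (bond order 0.41), C1-C4 at 2.03 Å (0.43), C1-H1 at 1.73 Å (0.10), C9-C4 at 2.04 Å (0.31).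

B: What of the four bonds at the saddle point itself?

A: Two statements can be made about the breaking bonds against the hydrogen transfer to C9: C1-H1 is further along than C9-H1 at the transition state, and at the transition state, C9-H1 is less advanced than C9-C4.

B: Now the sequence along the path.

A: The blind forecast that C9-C4 would change before C9-H1 along the path has the numbers leaning for it: they put C9-C4 ahead, though not by enough on every measure for a firm call.

B: How many stages?

A: The forecast that the path would run in two stages does not hold: the path has a single stage.

B: Go to the product end. What to check there is whether methane has left C4 and how close C1 has come to C4.

A: Near the end of the stretch, at 98% of the stretch of the path in which the bonds change the electronic energy at B3LYP-D3(BJ)/def2-SVP in the gas phase is 41.0 kcal/mol above the minimum at the reactant end of the path, with C9-H1 at 1.10 Å (bond order 0.92), C1-C4 at 1.72 Å (0.79), C1-H1 at 2.16 Å (0.01), C9-C4 at 2.57 Å (0.03).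

B: That leaves the height of the climb.

A: The path's own top corresponds to a 93.2 kcal/mol barrier in electronic energy above the minimum at the reactant end of the path at B3LYP-D3(BJ)/def2-SVP in the gas phase. A single-point energy on the same geometries yields a 97.6 kcal/mol barrier in electronic energy above the minimum at the reactant end of the path at ωB97M-V/def2-TZVP//B3LYP-D3(BJ)/def2-SVP in the gas phase.

B: And the value against the calculation?

A: Here the blind forecast of 85.0 kcal/mol for the barrier in electronic energy above the minimum at the reactant end of the path at B3LYP-D3(BJ)/def2-SVP in the gas phase lies 8.2 kcal/mol under the calculated value.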